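How high is the barrier in this reaction, and how long is the new bond at the saddle point?

Good question, and we can take it slowly. Let us begin with what a forecaster could see, and what it could not. It had the drawn structures and the bonds that change, and it had no computed number at all. Here is what it looked at: `[cH:4]1[c:6]2N(CCc2cc([cH:1]1)S(=O)(=O)C)c1nccc(OC2CCN(CC2)C(=O)OC(C)C)n1.[CH3:8]>>O=S(=O)(C)C1=[CH:1][C@H:4]([C:6]2N(c3nccc(n3)OC3CCN(CC3)C(=O)OC(C)C)CCC2=C1)[CH3:8]`

As drawn, the step is an attack of a small carbon radical on a carbon of a six-membered aromatic ring.

Read the labels first. In the substrate, C4 carries a hydrogen and lies between C1 and C6, and C6 bears the ring nitrogen. The methyl carbon is C8, and the one new bond is C4-C8. In the product, C4 bears both a hydrogen and the methyl group, and the ring bonds C1-C4 and C4-C6 are drawn single.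

Now follow the forecaster's thinking. The forecaster reasoned that C4 would turn pyramidal as the ring gave up its aromatic character. It expected that loss to carry a real electronic cost. It also expected the substituents to make that cost a little less than for plain benzene. The forecaster reasoned that joining two separate species would add a large entropic penalty. It concluded that the electronic cost and the penalty would combine to give the free energy barrier. For the geometry, the forecaster reasoned that a reactive radical and an exothermic addition would give an early transition state. Such a transition state should have a long forming bond.

Now we can turn to the calculation. Barriers count from the isolated molecules, in gas-phase free energy (low modes treated after Grimme, 1 atm and 298 K). Behind the energies and structures stands OrbMol v2 (a neural network potential).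

Take the energies next. The step as a whole comes with a reaction energy that comes to -5.1 kcal/mol between the separate, relaxed molecules of both sides. The addition faces a barrier that comes to 17.5 kcal/mol, and the blind forecast of 17.0 kcal/mol for the barrier proved 0.5 kcal/mol too low. The path began from one starting conformer.

Then look at the ring, picture by picture. The bond C4-C6 has C4-C6 at 1.39 Å in the path's first minimum, a C4-C6 distance of 1.41 Å at the transition state and a C4-C6 distance of 1.50 Å in the path's last minimum. Its neighbour C1-C4 has C1-C4 measuring 1.39 Å at the reactant end of the path, a C1-C4 distance of 1.41 Å in the transition state and a C1-C4 distance of 1.50 Å at the product end.

One bond remains, and it is the one you asked about. The new bond shows a C4-C8 separation of 1.54 Å at the product end of the path. Its counterpart is a C4-C8 distance of 2.19 Å in the transition state, and the forecast of 2.30 Å for C4-C8 was 0.11 Å too long. The potential mimics ωB97M-V with def2-TZVPD. The energy of the separated reactants was raised by four tenths of a kcal/mol, to agree with DFT on related steps.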